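Bonds to make and break in `O=[C:9]=[N:7][CH3:3]>>O=[CH:9][N:7]=[CH2:3]`: C9-H3 forms and C3-H3 breaks. A class means here the same pattern of bonds that form, break or change their order, between the same elements; its members are steps of two public data sets, computed anew.

The reactant is methyl isocyanate, one small neutral molecule with four heavy atoms in an open chain and no formal charges. C3 is the methyl carbon: it carries H3, two further hydrogens and its single bond to N7. N7 has two neighbours, C3 and C9, and is double-bonded to C9. C9 is the carbon of the isocyanate group, with two double bonds, one to N7 and one to the terminal oxygen, and it carries no hydrogen at all. The oxygen on C9 is drawn doubly bonded on both sides, and none of the changes touch that bond. There is no second molecule and no other substituent, so H3 has to travel within the chain, from C3 to C9, two atoms that are both bonded to N7. At the saddle point the reacting atoms C3, N7, C9 and H3 form a ring of four atoms. In the same step, C3-N7 rises to a double bond and N7-C9 drops to a single bond. The product is an isomer of the reactant: an imine whose nitrogen N7 bears a formyl group, with C3 now a methylene end carrying two hydrogens and C9 a formyl carbon bearing H3 and the oxygen.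

The geometries come from B3LYP-D3(BJ)/def2-SVP; the barriers, electronic energies in the gas phase, count from the minimum at the reactant end of the path. This step's barrier reads 91.1 kcal/mol at B3LYP/def2-SVP and 90.8 kcal/mol at B3LYP-D3(BJ)/def2-SVP, a move by -0.3 kcal/mol. Of its class 44 steps are computed alike: for them that move has a median of -0.2 kcal/mol, and eight of ten lie between -0.9 kcal/mol and 0.0 kcal/mol: this step lies inside that span. Between B3LYP/def2-SVP and B3LYP-D3(BJ)/def2-SVP the class's median move is small, -0.2 kcal/mol: on a next step of this class computed alike it is the allowance that counts: 0.7 kcal/mol around the barrier at B3LYP/def2-SVP with the median added, as in eight of ten or more of these steps. On this step itself 91.1 kcal/mol with the median added gives 90.9 kcal/mol, 0.1 kcal/mol from the 90.8 kcal/mol at B3LYP-D3(BJ)/def2-SVP: within that allowance; without the median added the miss is 0.3 kcal/mol; this step is itself among the 44 steps counted.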